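`[F:4][C:8][F:5].CC(C)(c1ccc(C#N)cc1)[C:7]#[CH:3]>>CC(C)(c1ccc(C#N)cc1)[C:7]1=[CH:3][C:8]1([F:4])[F:5]`

`[F:4][C:8][F:5].COc1ccccc1C(C)(C)[C:7]#[CH:3]>>COc1ccccc1C(C)(C)[C:7]1=[CH:3][C:8]1([F:4])[F:5]`

One class holds both reactions shown: taken from left to right as drawn, either one is an addition of a singlet carbene to an alkyne (a cyclopropene forms).

What stays the same in both reactions: one left-hand partner is the carbene, C8 with F4 and F5 on it and no other substituent. The other left-hand partner is a terminal alkyne, with a hydrogen on C3 and a triple bond from C3 to C7. C7 carries a carbon with two methyl groups, and that carbon carries an aryl ring. The right-hand side is one molecule each time, a cyclopropene. Its ring has three members. The ring atoms are C3, C7 and C8, and F4 and F5 both stand on C8. New on the right: C8-C3 forms, and C8-C7 forms. No bond drawn on the left is gone, but C3-C7, triple on the left, is drawn double on the right.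

Now the one changed group, the substituent on the aryl ring. The 4-cyanophenyl member has a cyano group on the ring carbon opposite the point of attachment. The 2-methoxyphenyl member has a methoxy group on a ring carbon right beside the point of attachment. Neither group stands on C3, C7 or C8, or next to one of them. The dimethyl carbon is the neighbour of C7, the aryl ring lies beyond it, and the changed group stands on that ring, on both sides of each reaction.

What is compared throughout is the electronic reaction energy at B3LYP-D3(BJ)/def2-SVP; either member's reaction energy is a difference between the separate, relaxed molecules of the two sides: right-hand side less left-hand side; lower means further towards the negative; at 1.0 kcal/mol or less apart, two reaction energies are too close to call; the same structures, those optimised in the gas phase, are used in both media.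

In the gas phase the reaction energy of the 4-cyanophenyl member is -58.6 kcal/mol and that of the 2-methoxyphenyl member -60.1 kcal/mol; the 2-methoxyphenyl member's reaction energy is the lower of the two, by 1.5 kcal/mol.

For the reaction energy in a conductor-like polarizable continuum model of toluene the calculation returns -58.4 kcal/mol for the 4-cyanophenyl member and -59.9 kcal/mol for the 2-methoxyphenyl member; the two differ by 1.5 kcal/mol, with the 2-methoxyphenyl member the lower.

The difference, the 2-methoxyphenyl member's reaction energy less the 4-cyanophenyl member's, is itself a reaction energy: that of a formal exchange, the 2-methoxyphenyl member's reaction run forwards and the 4-cyanophenyl member's run backwards.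

Between the gas phase and the conductor-like model of toluene the shifts in reaction energy are +0.2 kcal/mol for the 4-cyanophenyl member, +0.2 kcal/mol for the 2-methoxyphenyl member: the difference stays at -1.5 kcal/mol, the same to the tenth.

For 177 pairs from 135 reactions of the class, the median shift of a reaction energy is 0.3 kcal/mol in size, the median change of a difference 0.2 kcal/mol; eight in ten differences change by 0.4 kcal/mol or less; ranking is possible in the gas phase for 79 pairs: in the conductor-like model of toluene the ranking comes out the same in 72, opposite in none, too close to call in 7; this pair is part of that count.

In the case of one more pair from this class, the difference in the gas phase is kept as the estimate in the conductor-like model of toluene, with 0.4 kcal/mol either way covering eight cases out of ten; of the 79 ranked pairs the ranking survives in 72; one reaction energy alone shifts by 0.3 kcal/mol in the median, more than the 0.2 kcal/mol of a difference but short of double; whether the continuum model is right in itself, these counts do not say.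

In this pair the difference is the same to the tenth at both settings, within the rule's 0.4 kcal/mol; in the gas phase as in the conductor-like model of toluene, the lower reaction energy belongs to the 2-methoxyphenyl member.

How often such an estimate holds was counted on some computed cases of the class; for further cases it may hold less often.

B3LYP-D3(BJ)/def2-SVP puts the gas-phase reaction energies too low: on the same geometries ωB97M-V/def2-TZVP gives -51.0 kcal/mol for the 4-cyanophenyl member and -52.7 kcal/mol for the 2-methoxyphenyl member.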